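In the step `CC(=O)[C@@H]1[C@@H](Cl)[C@H:7]2[C:1](=O)[O:8][C@@H:4]1[CH:3]=[CH:9]2>>O=[C:1]=[O:8].CC(=O)[C@@H]1[C@@H](Cl)[CH:7]=[CH:9][CH:3]=[CH:4]1`, the bridgehead C4 carries the ring oxygen O8 and stands next to the carbon that bears the acetyl group. The other bridgehead, C7, carries the carbonyl carbon C1 and stands next to the carbon that bears chlorine. C3 and C9 share the double bond that links the two bridgeheads. C7-C1 and C4-O8 are the two bonds that break, and C1 leaves with O8 and its carbonyl oxygen as carbon dioxide. In the six-membered ring that remains, C7-C9 rises to a double bond, C3-C4 rises to a double bond, and C9-C3 drops to a single bond.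

As drawn, from left to right, this step is a retro-Diels-Alder loss of carbon dioxide from the bicyclic adduct of a 2-pyrone and an alkene.

From the structures one would expect the step to release energy. The forecaster reasoned that the new carbon-oxygen double bond of carbon dioxide and the conjugation gained would outweigh the loss of one carbon-carbon and one carbon-oxygen single bond. The forecaster reasoned that the bicyclic lactone would have to flatten toward a planar diene at the saddle point. It expected the carbon dioxide unit to have to bend into linearity there, and it judged the barrier thermally accessible.

The setting, unless another is named: electronic energy, ωB97M-V/def2-TZVP//B3LYP-D3(BJ)/def2-SVP, the gas phase, with a barrier measured from the reactant at its lowest located minimum. The calculation arrives at a barrier of 39.7 kcal/mol above the reactant at its lowest located minimum, in electronic energy at ωB97M-V/def2-TZVP//B3LYP-D3(BJ)/def2-SVP in the gas phase. On the height of the climb, the blind forecast of 30.0 kcal/mol for the barrier in electronic energy above the reactant at its lowest located minimum at ωB97M-V/def2-TZVP//B3LYP-D3(BJ)/def2-SVP in the gas phase turned out 9.7 kcal/mol too low.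

The kinds of energy can now be taken in turn. The first entry on that ladder is a barrier of 37.1 kcal/mol above the reactant at its lowest located minimum, in electronic energy with zero-point energy at ωB97M-V/def2-TZVP//B3LYP-D3(BJ)/def2-SVP in the gas phase. The saddle point then stands at a barrier of 37.5 kcal/mol above the reactant at its lowest located minimum, in enthalpy at ωB97M-V/def2-TZVP//B3LYP-D3(BJ)/def2-SVP in the gas phase. The next rung is a barrier of 36.4 kcal/mol above the reactant at its lowest located minimum, in free energy (harmonic, 1 atm) at ωB97M-V/def2-TZVP//B3LYP-D3(BJ)/def2-SVP in the gas phase. The treatment of low modes after Grimme places each vibration's entropy between that of a harmonic oscillator and that of a free rotor, the softer vibrations standing closer to the rotor, while zero-point energy and enthalpy stay harmonic. This treatment yields a barrier of 36.6 kcal/mol above the reactant at its lowest located minimum, in free energy (low modes after Grimme, 1 atm) at ωB97M-V/def2-TZVP//B3LYP-D3(BJ)/def2-SVP in the gas phase. The molar standard state comes last, first with a barrier of 36.4 kcal/mol above the reactant at its lowest located minimum, in free energy (harmonic, 1 M) at ωB97M-V/def2-TZVP//B3LYP-D3(BJ)/def2-SVP in the gas phase and then with a barrier of 36.6 kcal/mol above the reactant at its lowest located minimum, in free energy (low modes after Grimme, 1 M) at ωB97M-V/def2-TZVP//B3LYP-D3(BJ)/def2-SVP in the gas phase.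

Among levels of theory, with the saddle point and the minima on both sides kept as optimised at B3LYP-D3(BJ)/def2-SVP, the barrier in electronic energy above the reactant at its lowest located minimum in the gas phase comes to 32.6 kcal/mol at B3LYP-D3(BJ)/def2-SVP, 31.7 kcal/mol at B3LYP-D3(BJ)/6-31G(d), 35.7 kcal/mol at PBE0-D3(BJ)/def2-TZVP, 36.9 kcal/mol at ωB97X-D/6-311+G(d,p) and 39.7 kcal/mol at ωB97M-V/def2-TZVP. Turning to the shifts, with B3LYP-D3(BJ)/def2-SVP as the reference, B3LYP-D3(BJ)/6-31G(d)//B3LYP-D3(BJ)/def2-SVP moves the barrier, counted from the reactant at its lowest located minimum, by no more than 0.9 kcal/mol, in electronic energy in the gas phase: the two values count as about the same. Next, with B3LYP-D3(BJ)/def2-SVP as the reference, PBE0-D3(BJ)/def2-TZVP//B3LYP-D3(BJ)/def2-SVP gives a barrier, counted from the reactant at its lowest located minimum, that is 3.1 kcal/mol higher, in electronic energy in the gas phase. Then, with B3LYP-D3(BJ)/def2-SVP as the reference, ωB97X-D/6-311+G(d,p)//B3LYP-D3(BJ)/def2-SVP gives a barrier, counted from the reactant at its lowest located minimum, that is 4.3 kcal/mol higher, in electronic energy in the gas phase.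

The path closes with a reaction energy that comes to -10.1 kcal/mol between the minima at the two ends of the path, in electronic energy at B3LYP-D3(BJ)/def2-SVP in the gas phase. The same two minima show a reaction energy that comes to -6.6 kcal/mol between the minima at the two ends of the path, in electronic energy at ωB97M-V/def2-TZVP//B3LYP-D3(BJ)/def2-SVP in the gas phase. The products apart give a reaction energy that comes to -3.3 kcal/mol between the separate, relaxed molecules of the two sides, in electronic energy at ωB97M-V/def2-TZVP//B3LYP-D3(BJ)/def2-SVP in the gas phase. The blind forecast of -15.0 kcal/mol for the reaction energy in electronic energy between the separate, relaxed molecules of the two sides at ωB97M-V/def2-TZVP//B3LYP-D3(BJ)/def2-SVP in the gas phase turned out 11.7 kcal/mol too low.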